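`Cl[C:5]([CH:3]=[CH2:4])=[CH2:2].NC(=O)[CH:9]=[CH2:7]`

At the saddle point the reacting atoms form a ring of six: C2, C5, C3 and C4 of the diene `C=CC(=C)Cl`, and C7 and C9 of its partner `C=CC(N)=O`. With labels the step reads `Cl[C:5]([CH:3]=[CH2:4])=[CH2:2].NC(=O)[CH:9]=[CH2:7]>>NC(=O)[C@@H:9]1[CH2:2][C:5](Cl)=[CH:3][CH2:4][CH2:7]1`. The diene carries chlorine on C5 and reacts in its s-cis form; the partner carries the amide group on C9. Two bonds form, C4-C7 between the two unsubstituted methylene ends, and C2-C9 between the methylene carbon next to the chlorinated centre and the carbon bearing the amide. Within the diene, C4-C3 drops to a single bond and C5-C2 drops to a single bond, while C3-C5 rises to a double bond. In the partner, C7-C9 drops to a single bond. The product `NC(=O)[C@H]1CCC=C(Cl)C1` is a cyclohexene with chlorine on its double bond. The transition state treated here is the exo one.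

The saddle point and the minima on both sides were optimised at B3LYP-D3(BJ)/def2-SVP in the gas phase; every other level enters as a single point on those structures. How high is the barrier, and by how much does its value differ when the energy is evaluated anew at each of the other four levels? On conventions, unless something else is named, an energy here is an electronic energy at B3LYP-D3(BJ)/def2-SVP in the gas phase, and a barrier is counted from the separated molecules.

The shifts are taken with the same functional name and another basis set, then with the other two levels. For the Pople-type basis, set against B3LYP-D3(BJ)/def2-SVP, B3LYP-D3(BJ)/6-31G(d)//B3LYP-D3(BJ)/def2-SVP lowers the barrier, counted from the separated molecules, by 1.2 kcal/mol, both in electronic energy in the gas phase. For the triple-zeta basis, set against B3LYP-D3(BJ)/def2-SVP, B3LYP-D3(BJ)/def2-TZVP//B3LYP-D3(BJ)/def2-SVP raises the barrier, counted from the separated molecules, by 3.2 kcal/mol, both in electronic energy in the gas phase. Turning to the next level, set against B3LYP-D3(BJ)/def2-SVP, M06-2X/6-31G(d)//B3LYP-D3(BJ)/def2-SVP raises the barrier, counted from the separated molecules, by 1.5 kcal/mol, both in electronic energy in the gas phase. Finally, set against B3LYP-D3(BJ)/def2-SVP, ωB97X-D/6-311+G(d,p)//B3LYP-D3(BJ)/def2-SVP raises the barrier, counted from the separated molecules, by 5.4 kcal/mol, both in electronic energy in the gas phase.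

The barriers themselves stand in the same order: with the saddle point and the minima on both sides kept as optimised at B3LYP-D3(BJ)/def2-SVP, the barrier in electronic energy above the separated molecules in the gas phase comes to 10.7 kcal/mol at B3LYP-D3(BJ)/def2-SVP, 9.5 kcal/mol at B3LYP-D3(BJ)/6-31G(d), 13.8 kcal/mol at B3LYP-D3(BJ)/def2-TZVP, 12.1 kcal/mol at M06-2X/6-31G(d) and 16.1 kcal/mol at ωB97X-D/6-311+G(d,p).

What does the step release at each level? The geometry's own level yields a reaction energy of -48.0 kcal/mol in electronic energy between the separate, relaxed molecules of the two sides at B3LYP-D3(BJ)/def2-SVP in the gas phase. The single points with the same functional name return a reaction energy of -48.6 kcal/mol in electronic energy between the separate, relaxed molecules of the two sides at B3LYP-D3(BJ)/6-31G(d)//B3LYP-D3(BJ)/def2-SVP in the gas phase and a reaction energy of -40.4 kcal/mol in electronic energy between the separate, relaxed molecules of the two sides at B3LYP-D3(BJ)/def2-TZVP//B3LYP-D3(BJ)/def2-SVP in the gas phase. The remaining two levels provide a reaction energy of -53.7 kcal/mol in electronic energy between the separate, relaxed molecules of the two sides at M06-2X/6-31G(d)//B3LYP-D3(BJ)/def2-SVP in the gas phase and a reaction energy of -50.4 kcal/mol in electronic energy between the separate, relaxed molecules of the two sides at ωB97X-D/6-311+G(d,p)//B3LYP-D3(BJ)/def2-SVP in the gas phase.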